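What happens to the atoms in this step, and what does its barrier come to?

Start from the drawing, the step `C/[C:4](O)=[N:3]/C[CH2:1][NH:8]O>>C[C:4](O)([N:3]1C[CH2:1]1)[NH:8]O`. Steps of two public data sets, computed anew, with the same pattern of forming, breaking and order-changing bonds between the same elements make up its class.

Look at the groups on the reacting atoms of the reactant. C4 carries a methyl group and a hydroxyl group, and a double bond joins it to N3. N3 bears no hydrogen: besides that double bond it has a single bond to a methylene carbon, which carries no label. This methylene carbon links N3 to C1. C1 is a second methylene carbon, and its remaining bond goes to N8. N8 carries one hydrogen and a hydroxyl group, and it is the nitrogen of a hydroxyamino group at the end of the chain. The reactant is an open chain with two methylene carbons between its two nitrogens, and it holds no ring.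

Now read across the arrow. Four bonds change. N8 stands on C1 in the reactant and on C4 in the product: the C1-N8 bond breaks and the N8-C4 bond forms. The C1-N3 bond forms as well. The C4-N3 bond drops to a single bond. In the calculation, the reacting atoms C1, N3, C4 and N8 form a ring of four atoms at the saddle point.

What is new in the product is a three-membered ring of one nitrogen and two methylene carbons. N3 is the ring nitrogen, and C1 is bonded to it. C4 now bears the methyl group, the hydroxyl group, N3 and N8, each by a single bond, and N8 keeps its hydrogen and its hydroxyl group.

Both barriers are electronic energies in the gas phase, counted from the minimum at the reactant end of the path, on geometries from B3LYP-D3(BJ)/def2-SVP. At B3LYP/def2-SVP this step's barrier is 74.1 kcal/mol, at B3LYP-D3(BJ)/def2-SVP 72.7 kcal/mol: a move by -1.4 kcal/mol. The class's own record, 101 steps computed alike: a median move of -0.6 kcal/mol, eight of ten from -1.7 kcal/mol to +0.2 kcal/mol: this step lies inside that span. What to allow for on a next step of this class computed alike: 1.1 kcal/mol around the barrier at B3LYP/def2-SVP with the class's median added, as in eight of ten or more of these steps. For this step too the sum came within the allowance: 73.5 kcal/mol, 0.8 kcal/mol from its barrier at B3LYP-D3(BJ)/def2-SVP; taken as it is, the barrier at B3LYP/def2-SVP misses that at B3LYP-D3(BJ)/def2-SVP by 1.4 kcal/mol; this step is one of the 101 steps counted.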